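The trifluoromethyl member is `O=C/[CH:7]=[CH:2]/C(F)(F)F.FC(F)(F)[C:6](=[O:3])[O:10][OH:8]>>O=C[C@@H:7]1[C@@H:2](C(F)(F)F)[O:8]1.FC(F)(F)[C:6]([OH:3])=[O:10]`, and the methyl member is `O=C/[CH:7]=[CH:2]/C(F)(F)F.C[C:6](=[O:3])[O:10][OH:8]>>O=C[C@@H:7]1[C@@H:2](C(F)(F)F)[O:8]1.C[C:6]([OH:3])=[O:10]`.

Read from left to right, both reactions drawn here are of one class: each is an epoxidation of an alkene by a peracid (the Prilezhaev reaction).

A single change separates them: the group on C6 is trifluoromethyl in the trifluoromethyl member and methyl in the methyl member. Both share one alkene, an unsaturated aldehyde with the formyl group on C7 and, on C2, a trifluoromethyl group of its own that is never the varied one. The oxidant is a peracid: C6 carries the carbonyl oxygen O3 and the peroxy oxygen O10, O10 is bonded to O8, and O8 carries H8.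

In both members, C7-O8 and C2-O8 form, so O8 passes from the peracid to the alkene. H8-O3 forms too, so the hydrogen moves across to the carbonyl oxygen. O8-H8 and O8-O10 break. C7-C2 drops to a single bond, C6-O3 drops to a single bond, and O10-C6 rises to a double bond.

C6 keeps its three neighbours throughout, so the varied group sits on an atom that neither gains nor gives up a bond. That atom stands next to two that do: O3 takes on H8, and O10 parts from O8. No atom of the varied group takes part in any bond that forms or breaks.

One product is an epoxide, a three-membered ring carrying the formyl group and the alkene's trifluoromethyl group, identical in both reactions. The other is the carboxylic acid of the peracid: trifluoroacetic acid in the trifluoromethyl member, acetic acid in the methyl member.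

Both kinds of energy are computed on one set of geometries, optimised at B3LYP-D3(BJ)/def2-SVP, with the harmonic frequencies from there; no lower barrier is named where the two lie within 1.0 kcal/mol; the numbers compared are barriers at B3LYP-D3(BJ)/def2-SVP in the gas phase; the two barriers have the same kind of zero: the separated molecules; the free energies are for 298.15 K, each molecule taken as an ideal gas at 1 atm; at the saddle point the two molecules move as one: of two molecules' translation and rotation only one molecule's is left, and the free energy counts that loss where the electronic energy does not.

For the trifluoromethyl member the barrier in electronic energy is 14.1 kcal/mol, for the methyl member it is 16.8 kcal/mol: the two lie 2.7 kcal/mol apart, and the trifluoromethyl member has the lower barrier.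

In free energy the barrier is 25.2 kcal/mol for the trifluoromethyl member and 28.2 kcal/mol for the methyl member, a gap of 3.0 kcal/mol with the trifluoromethyl member as the lower.

The trifluoromethyl member's barrier moves by +11.1 kcal/mol from electronic energy to free energy, the methyl member's by +11.4 kcal/mol: the gap (the methyl member's barrier less the trifluoromethyl member's) goes from +2.7 kcal/mol to +3.0 kcal/mol and so moves by 0.3 kcal/mol.

Among 551 counted pairs that 404 reactions of the class form, a barrier's move has a median size of 10.9 kcal/mol, a gap's move one of 0.3 kcal/mol, and eight of ten gaps move by no more than 0.8 kcal/mol; where the gap is called in electronic energy, in 390 pairs, the order holds in free energy in 361, turns in none and is too close to call in 29; this pair is among those counted.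

Should a further pair of this class come up, what the gap is in electronic energy serves as the estimate in free energy, and eight of ten stay within 0.8 kcal/mol of that; a barrier by itself moves by 10.9 kcal/mol in the median, at least twice as far as a gap (0.3 kcal/mol); none of these numbers says how accurate the harmonic treatment is.

For this pair the gap's move is 0.3 kcal/mol: within the 0.8 kcal/mol that covers eight cases of ten; the pair's order holds: the trifluoromethyl member has the lower barrier in electronic energy and in free energy.

How often such an estimate holds was counted on some computed cases of the class; for further cases it may hold less often.

B3LYP-D3(BJ)/def2-SVP puts the electronic barriers too low. On the same geometries ωB97M-V/def2-TZVP gives electronic barriers of 27.1 kcal/mol for the trifluoromethyl member and 31.0 kcal/mol for the methyl member, though it may overshoot there.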